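The alkene `[CH2:4]=[C:8](C)c1cccnc1` carries a methyl group and a pyridine ring on C8, and its other end, C4, is a bare methylene. Its partner in one reaction is `N#CC[C:1]#[N+:7][S-:5]` and in the other `[CH:1]#[N+:7][S-:5]`, each with the chain C1, N7, S5. In both reactions two bonds form, C1-C4 and S5-C8. C1-N7 drops to a double bond and C4-C8 drops to a single bond. The products `C[C@@]1(c2cccnc2)CC(CC#N)=NS1` and `C[C@@]1(c2cccnc2)CC=NS1` each hold a five-membered ring.

The two reactions differ in one group, and that group stands on C1, an atom that gains a bond. The cyanomethyl member has a cyanomethyl group there, and the hydrogen member has a hydrogen atom. In the cyanomethyl member the cyano group is joined to C1 through a methylene. The alkene and the sulfur end are the same in both.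

From these structures the forecaster reasoned that the saturated methylene would keep the cyano group out of conjugation with the dipole. It expected only a weak inductive pull on both frontier orbitals of the dipole, and it thought that such a shift would do little for the barrier. The forecaster argued that the group would stand in the way at the carbon that must approach C4. It also expected the group to steady the starting dipole, so that bending it into the transition-state geometry would take more distortion energy. The forecaster judged the dipole with hydrogen on C1 to be the most easily bent. It expected the hydrogen member to have the lower barrier, and it guessed at the gap between the two.

Energies are given in electronic energy at ωB97M-V/def2-TZVP//B3LYP-D3(BJ)/def2-SVP in the gas phase, unless something else is named, and a barrier is counted from the separated molecules. The order of the two members: the blind forecast that the hydrogen member would have the lower barrier does not hold: the barrier in electronic energy above the separated molecules at ωB97M-V/def2-TZVP//B3LYP-D3(BJ)/def2-SVP in the gas phase for the cyanomethyl member, 6.1 kcal/mol, is lower than that for the hydrogen member, 9.2 kcal/mol. The blind forecast of 1.5 kcal/mol for the gap by which the hydrogen member would lie below the other, both barriers taken in electronic energy above the separated molecules at ωB97M-V/def2-TZVP//B3LYP-D3(BJ)/def2-SVP in the gas phase, came out 4.6 kcal/mol too large. From one member to the other, the barrier in electronic energy above the separated molecules at ωB97M-V/def2-TZVP//B3LYP-D3(BJ)/def2-SVP in the gas phase of the cyanomethyl member lies 3.1 kcal/mol below that of the hydrogen member.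

The transition states come next, and by bond order is meant the Wiberg bond order in the IAO basis, at B3LYP-D3(BJ)/def2-SVP. The group stands on C1, and C1-C4 is the new bond that it touches directly. The next bond to ask about is S5-C8, at the other end of the forming ring. The two members are about the same in the C1-C4 distance, the S5-C8 distance, the share of its change in bond order that C1-C4 has made and the share of its change in bond order that S5-C8 has made, all at the transition state. The transition state is early in both members. Across the whole step, the reaction energy in electronic energy between the separate, relaxed molecules of the two sides at ωB97M-V/def2-TZVP//B3LYP-D3(BJ)/def2-SVP in the gas phase for the cyanomethyl member, -55.8 kcal/mol, is lower than that for the hydrogen member, -50.7 kcal/mol. Finally, the barrier in electronic energy above the separated molecules at B3LYP-D3(BJ)/def2-SVP in the gas phase for the hydrogen member, 2.9 kcal/mol, is higher than that for the cyanomethyl member, -0.2 kcal/mol.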